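`CO[C:2]1=[C:9](N(C)C(C)=O)[C@H:3]2CC[C@@H:5]1[C:1]2=[O:8]`

I start with what is drawn. C1 is a ketone carbon, double-bonded to O8, and it is bonded to C3 and to C5. C3 and C5 each carry one hydrogen. A chain of two methylene groups links them. C9 and C2 link them as well, and those two share a double bond. C2 sits next to C5 and bears a methoxy group. C9 sits next to C3 and bears an amide nitrogen with a methyl group and an acetyl group on it. I write the reaction out as drawn: `CO[C:2]1=[C:9](N(C)C(C)=O)[C@H:3]2CC[C@@H:5]1[C:1]2=[O:8]>>CO[C:2]1=[CH:5]CC[CH:3]=[C:9]1N(C)C(C)=O.[C-:1]#[O+:8]`

As drawn, from left to right, this step is a cheletropic loss of carbon monoxide from a cyclic ketone to a diene.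

Now I read the bonds. C3-C1 breaks. C5-C1 breaks. That frees C1 and O8 as carbon monoxide, and C1-O8 rises to a triple bond. C3-C9 rises to a double bond. C2-C5 rises to a double bond. C9-C2 drops to a single bond. A ring of six carbons remains: C2, C5, the two methylene carbons, C3 and C9. The methoxy group stays on C2 and the amide nitrogen stays on C9.

The saddle point and the minima on both sides were optimised at B3LYP-D3(BJ)/def2-SVP. Every other level here is a single point on those geometries. How high is the barrier of this step? How far does that number differ from level to level? Energies are given in electronic energy at B3LYP-D3(BJ)/def2-SVP in the gas phase and a barrier is counted from the reactant at its lowest located minimum, unless something else is named.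

I change the basis set as my opening move, and going from B3LYP-D3(BJ)/def2-SVP to B3LYP-D3(BJ)/6-31G(d)//B3LYP-D3(BJ)/def2-SVP, in electronic energy in the gas phase, lowers the barrier, counted from the reactant at its lowest located minimum, by 1.5 kcal/mol. My next move changes the functional on that same basis set, and going from B3LYP-D3(BJ)/def2-SVP to M06-2X/6-31G(d)//B3LYP-D3(BJ)/def2-SVP, in electronic energy in the gas phase, raises the barrier, counted from the reactant at its lowest located minimum, by 2.3 kcal/mol. Two levels remain, each with another functional and another basis set. For the one, going from B3LYP-D3(BJ)/def2-SVP to PBE0-D3(BJ)/def2-TZVP//B3LYP-D3(BJ)/def2-SVP, in electronic energy in the gas phase, raises the barrier, counted from the reactant at its lowest located minimum, by 4.2 kcal/mol. For the other, going from B3LYP-D3(BJ)/def2-SVP to ωB97M-V/def2-TZVP//B3LYP-D3(BJ)/def2-SVP, in electronic energy in the gas phase, raises the barrier, counted from the reactant at its lowest located minimum, by 3.7 kcal/mol.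

Now I turn to the barriers themselves. For the breaking of C3-C1 and C5-C1, the barrier in electronic energy above the reactant at its lowest located minimum in the gas phase, always with the saddle point and the minima on both sides as optimised at B3LYP-D3(BJ)/def2-SVP, comes to 32.6 kcal/mol at B3LYP-D3(BJ)/def2-SVP, 31.1 kcal/mol at B3LYP-D3(BJ)/6-31G(d), 34.9 kcal/mol at M06-2X/6-31G(d), 36.8 kcal/mol at PBE0-D3(BJ)/def2-TZVP and 36.3 kcal/mol at ωB97M-V/def2-TZVP.

Now the other end of the path, with the diene and carbon monoxide apart. I note for this step a 7.4 kcal/mol reaction energy between the separate, relaxed molecules of the two sides, in electronic energy at B3LYP-D3(BJ)/def2-SVP in the gas phase. Beside it I write a 7.8 kcal/mol reaction energy between the separate, relaxed molecules of the two sides, in electronic energy at B3LYP-D3(BJ)/6-31G(d)//B3LYP-D3(BJ)/def2-SVP in the gas phase. Then comes a 6.5 kcal/mol reaction energy between the separate, relaxed molecules of the two sides, in electronic energy at M06-2X/6-31G(d)//B3LYP-D3(BJ)/def2-SVP in the gas phase. The next entry is a 13.7 kcal/mol reaction energy between the separate, relaxed molecules of the two sides, in electronic energy at PBE0-D3(BJ)/def2-TZVP//B3LYP-D3(BJ)/def2-SVP in the gas phase. I close with a 3.8 kcal/mol reaction energy between the separate, relaxed molecules of the two sides, in electronic energy at ωB97M-V/def2-TZVP//B3LYP-D3(BJ)/def2-SVP in the gas phase.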